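`F[B-:4](F)([CH2:5][CH:8]=[CH2:3])[N+:7](Cc1ccccc1)=[CH2:2]>>F[B:4](F)[N:7](Cc1ccccc1)[CH2:2][CH2:3][CH:8]=[CH2:5]`

`COC(=O)C[N+:7]([B-:4](F)(F)[CH2:5][CH:8]=[CH2:3])=[CH2:2]>>COC(=O)C[N:7]([B:4](F)F)[CH2:2][CH2:3][CH:8]=[CH2:5]`

Each of the two reactions drawn here, read from left to right, is a transfer of the allyl group from boron to the imine carbon within the adduct of an allylborane with an imine, over a ring of six, giving an aminoborane.

The two structures differ at a single place: the group on N7, which is benzyl in the benzyl member and (methoxycarbonyl)methyl in the (methoxycarbonyl)methyl member. In each, a methylene carbon is attached to N7; it carries a phenyl ring in the benzyl member and a methoxycarbonyl group in the (methoxycarbonyl)methyl member. The remaining atoms of the two reactants are identical. Each reactant has a boron atom, B4, bearing two fluorines and an allyl chain of C5, C8 and C3, with C5 on boron and a double bond between C8 and C3. B4 is also bonded to N7, which is doubly bonded to the methylene carbon C2; N7 carries a formal positive charge and B4 a formal negative one. In both members C3-C2 forms and C5-B4 breaks, in the same step. C8-C5 rises to a double bond, C3-C8 drops to a single bond, and N7-C2 drops to a single bond. The atoms B4, C5, C8, C3, C2 and N7 make up the reacting ring. The changed group stands on N7, an atom next to both C2 and B4, and no bond of the group itself forms or breaks. The products are aminoboranes: N7 is neutral and bears the changed group, the neutral boron B4 with its two fluorines, and a four-carbon chain running through C2, C3 and C8 to the terminal methylene C5.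

The geometries come from the gas phase for both media; either member's barrier starts from the reactant at its lowest located minimum; a gap is called only where it is larger than 1.0 kcal/mol; the kind of energy and the level stay the same throughout: electronic energy, at B3LYP-D3(BJ)/def2-SVP. The barriers in the gas phase are 5.8 kcal/mol for the benzyl member and 4.4 kcal/mol for the (methoxycarbonyl)methyl member; between the two lies a gap of 1.4 kcal/mol, the (methoxycarbonyl)methyl member being the lower. In a conductor-like polarizable continuum model of acetonitrile one finds a barrier of 8.0 kcal/mol for the benzyl member and of 5.6 kcal/mol for the (methoxycarbonyl)methyl member; the gap is 2.4 kcal/mol, and the lower barrier is the (methoxycarbonyl)methyl member's. From the gas phase to the conductor-like model of acetonitrile the benzyl member's barrier moves by +2.2 kcal/mol and the (methoxycarbonyl)methyl member's by +1.2 kcal/mol; taken as the (methoxycarbonyl)methyl member's barrier less the benzyl member's, the gap is -1.4 kcal/mol in the gas phase and -2.4 kcal/mol in the conductor-like model of acetonitrile, a move of 1.0 kcal/mol. Across 182 counted pairs of 134 reactions in this class, the same change of medium moves a barrier by 2.0 kcal/mol in the median and a pair's gap by 0.5 kcal/mol, sizes without sign; eight of ten gaps move by 1.0 kcal/mol or less; of the 117 pairs whose gap is called in the gas phase, the order in the conductor-like model of acetonitrile is the same in 102, the reverse in none and too close to call in 15; this pair is among those counted. With a further pair of the class in view, the gap in the conductor-like model of acetonitrile is estimated as the gap in the gas phase, plus or minus 1.0 kcal/mol in eight cases of ten; a barrier by itself moves by 2.0 kcal/mol in the median, at least twice as far as a gap (0.5 kcal/mol); how true the continuum model is lies outside these numbers. The gap of this pair moves by 1.0 kcal/mol, which lies within the 1.0 kcal/mol that covers eight cases of ten; the (methoxycarbonyl)methyl member has the lower barrier in the gas phase and in the conductor-like model of acetonitrile alike: the order holds.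

How often such an estimate holds was counted on some computed cases of the class; for further cases it may hold less often.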